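`C[Si](C)(C)[N:8]=[N+:6]=[N-:7].NC(=O)[CH:1]=[CH2:9]`

Student: When trimethylsilyl azide meets acrylamide, which bonds change, and what does the way from one side to the other look like?

Start with the ring of atoms in which the bonds change. It has five members: N8, N6 and N7 from the azide, C1 and C9 from the alkene. The azide is `C[Si](C)(C)[N:8]=[N+:6]=[N-:7]`; N8 carries the silyl group, N6 is the middle nitrogen with the formal positive charge, and N7 is the terminal nitrogen with the formal negative charge. The alkene is `NC(=O)[CH:1]=[CH2:9]`; C1 bears the amide group and C9 is the methylene end. The product is `C[Si](C)(C)[N:8]1[N:6]=[N:7][CH2:9][C@H:1]1C(N)=O`, a five-membered ring as drawn.

Reading the two sides against each other gives the list of changes. N8-C1 forms, which links the silylated nitrogen to the carbon with the amide group. N7-C9 forms, which links the terminal nitrogen to the methylene carbon. C1-C9 drops to a single bond. N8-N6 drops to a single bond as well. N6 and N7 stay linked by a double bond in the drawing, and the formal charges on them are gone in the product.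

That leaves three things open. How high is the barrier? Where on the path does the transition state lie? And do the bond changes come in one stage or in several?

Two conventions come before any number. For what is counted between atoms, bond orders are Wiberg bond orders in the IAO basis. For the energies, unless something else is named, an energy here is an electronic energy at B3LYP-D3(BJ)/def2-SVP in the gas phase, and a barrier is counted from the complex of the two partners.

Now walk the path from the reactant end, and keep your eye on the two nitrogen-carbon distances, the gaps that the ring has to close. 2% into the stretch of the path in which the bonds change, the electronic energy at B3LYP-D3(BJ)/def2-SVP in the gas phase stands at 9.0 kcal/mol above the complex of the two partners; N8-C1 is 2.52 Å long (bond order 0.05), N7-C9 is 2.60 Å long (0.06).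

The next thing to look for is the top of the profile and its place on the path. The calculation finds that the transition state lies at 49% of the stretch of the path in which the bonds change. There the five reacting atoms form their ring, with the amide carbonyl group s-trans to the reacting C1-C9 double bond, and judged by how far the bond changes have come, the transition state is central. As for the number of stages, along the path the bonds change in one stage.

You may also ask where each new bond has come midway in its own change. In the computed bond orders, N8-C1 reaches half of its change at 59% of the stretch of the path in which the bonds change, and N7-C9 reaches half of its change at 53% of that stretch.

Then the height. The climb to the top comes out as a barrier of 21.7 kcal/mol in electronic energy above the complex of the two partners at B3LYP-D3(BJ)/def2-SVP in the gas phase. A second functional on the same geometries yields a barrier of 24.8 kcal/mol in electronic energy above the complex of the two partners at ωB97M-V/def2-TZVP//B3LYP-D3(BJ)/def2-SVP in the gas phase.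

Finally, go to the product end and look once again at the same two contacts, now as ring bonds of the new heterocycle. 97% into the stretch of the path in which the bonds change, the electronic energy at B3LYP-D3(BJ)/def2-SVP in the gas phase stands at 5.5 kcal/mol below the complex of the two partners; N8-C1 is 1.61 Å long (bond order 0.88), N7-C9 is 1.55 Å long (0.95).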